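How does this silyl-bearing ring open, and how high is the barrier to it?

Let us begin with the bonds that have to be made and broken, which you can read off `C[Si](C)(C)[C@H:3]1[C:4](=O)[CH:6]=[C:2]1c1ccco1>>C[Si](C)(C)/[CH:3]=[C:2](/c1ccco1)[CH:6]=[C:4]=O`. The C4-C3 bond breaks. The C4-C6 bond rises to a double bond, and C2-C3 rises to a double bond as well. C6-C2 drops to a single bond. Those four bonds are the whole change: no pair of atoms that stands unbonded in the reactant ends up bonded.

Now take the reactant atom by atom. It holds a four-membered ring of carbon atoms with a ketone in it. C4 is the ketone carbon, joined to its oxygen by a double bond and to C3 and C6 by single bonds. C3 carries the trimethylsilyl group and one hydrogen, and with C4 and C2 as its ring neighbours it is a stereocentre as drawn. C6 carries one hydrogen and is joined to C2 by the ring's double bond. C2 carries the furan ring.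

Then walk through the product the same way. The ring is open, and its carbons now form a chain running C3, C2, C6, C4. C3 keeps the silyl group and its hydrogen, but it has become an alkene carbon, so the stereocentre of the reactant is gone. C2 keeps the furan ring and is joined to C3 by a double bond and to C6 by a single bond. C4 is joined by double bonds to C6 and to its oxygen, and that end of the chain is the ketene. The reactant has one carbon-carbon double bond and the product has two, with the C6-C2 single bond between them.

So what does opening this ring cost?

Each number in a solvent rests on single points at the gas-phase geometries, in electronic energy at B3LYP-D3(BJ)/def2-SVP, and is set against the gas phase; the barrier is counted from the minimum at the reactant end of the path; up to 0.5 kcal/mol counts as about the same. The calculation gives the ring opening a barrier of 22.2 kcal/mol in the gas phase. The conductor-like model raises the barrier by 1.7 kcal/mol in acetonitrile and raises it by 0.9 kcal/mol in toluene. SMD raises the barrier by 1.7 kcal/mol in acetonitrile and raises it by 1.1 kcal/mol in toluene. Which of the two continuum models is used, the conductor-like one or SMD, moves the barrier by no more than 0.5 kcal/mol for either solvent. The charges are IAO charges. The labelled atoms are the ring carbons of the reactant, with C2 bearing the furan ring, C3 the trimethylsilyl group, C4 the ketone oxygen and C6 a hydrogen; at them C4-C3 breaks, C4-C6 and C2-C3 rise to double bonds, and C6-C2 drops to a single bond. Signs aside, the labelled atoms bear 0.18 e more charge at the transition state than at the reactant end of the path. Take 100 steps computed alike whose labelled atoms bear over 0.10 e more charge, signs aside, at the transition state: acetonitrile in the conductor-like model lowers the barrier in 62 of them, leaves it about the same in 21 and raises it in 17; this step is among the 17 with the higher barrier; in SMD acetonitrile raises this step's barrier.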